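Which bonds have to be made and broken? You read them from the reaction as drawn: `COc1cccc([C:9]#[N+:8][CH-:5][C:1](OC)=[O:6])c1>>COc1cccc(-[c:9]2[o:6][c:1](OC)[cH:5][n:8]2)c1`. C9-O6 is the one new bond, and it joins the carbonyl oxygen to the carbon that carries the aryl ring. Nothing breaks outright as drawn. C1-O6 drops to a single bond, and C5-C1 gains double-bond character. C9-N8 is a triple bond on the left and part of the ring on the right. Look at the formal charges too: the left side has a plus on N8 and a minus on C5, and the right side has neither. Now count the ring in the product: five atoms, among them one oxygen and one nitrogen.

The step drawn here, read from left to right, is a ring closure of a C-acyl nitrile ylide to an oxazole.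

How high is the barrier to this step? And when you quote it, which number do you mean? We need a convention. Energies are given in electronic energy at ωB97M-V/def2-TZVP//B3LYP-D3(BJ)/def2-SVP in the gas phase and a barrier is counted from the reactant at its lowest located minimum, unless something else is named. On that footing, the calculation gives a barrier of 5.9 kcal/mol in electronic energy above the reactant at its lowest located minimum at ωB97M-V/def2-TZVP//B3LYP-D3(BJ)/def2-SVP in the gas phase.

What happens when you change the kind of energy? Take the next rung and you reach a barrier of 5.6 kcal/mol in electronic energy with zero-point energy above the reactant at its lowest located minimum at ωB97M-V/def2-TZVP//B3LYP-D3(BJ)/def2-SVP in the gas phase. The enthalpy of activation is the difference in enthalpy between the saddle point and the reactant, so it carries the vibrational and thermal energy of both on top of the electronic energy. For this step you have a barrier of 5.0 kcal/mol in enthalpy above the reactant at its lowest located minimum at ωB97M-V/def2-TZVP//B3LYP-D3(BJ)/def2-SVP in the gas phase. And free energy? Your starting value there is a barrier of 6.8 kcal/mol in free energy (harmonic, 1 atm) above the reactant at its lowest located minimum at ωB97M-V/def2-TZVP//B3LYP-D3(BJ)/def2-SVP in the gas phase. Change the standard state and you have a barrier of 6.8 kcal/mol in free energy (harmonic, 1 M) above the reactant at its lowest located minimum at ωB97M-V/def2-TZVP//B3LYP-D3(BJ)/def2-SVP in the gas phase. Give the low modes their own treatment and the saddle point stands at a barrier of 6.3 kcal/mol in free energy (low modes after Grimme, 1 atm) above the reactant at its lowest located minimum at ωB97M-V/def2-TZVP//B3LYP-D3(BJ)/def2-SVP in the gas phase. Change the standard state once again and you arrive at a barrier of 6.3 kcal/mol in free energy (low modes after Grimme, 1 M) above the reactant at its lowest located minimum at ωB97M-V/def2-TZVP//B3LYP-D3(BJ)/def2-SVP in the gas phase.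

Now keep the structures and change the method. What does each method say? With the saddle point and the minima on both sides kept as optimised at B3LYP-D3(BJ)/def2-SVP, the barrier in electronic energy above the reactant at its lowest located minimum in the gas phase comes to 6.6 kcal/mol at B3LYP-D3(BJ)/def2-SVP, 7.0 kcal/mol at B3LYP/6-31G(d), 6.2 kcal/mol at PBE0-D3(BJ)/def2-SVP, 7.5 kcal/mol at ωB97X-D/6-311+G(d,p) and 5.9 kcal/mol at ωB97M-V/def2-TZVP. Hold each one against the method that made the geometries. For the first comparison, going from B3LYP-D3(BJ)/def2-SVP to B3LYP/6-31G(d)//B3LYP-D3(BJ)/def2-SVP, in electronic energy in the gas phase, moves the barrier, counted from the reactant at its lowest located minimum, by 0.4 kcal/mol: the two values count as about the same. For the second, going from B3LYP-D3(BJ)/def2-SVP to PBE0-D3(BJ)/def2-SVP//B3LYP-D3(BJ)/def2-SVP, in electronic energy in the gas phase, moves the barrier, counted from the reactant at its lowest located minimum, by 0.4 kcal/mol: the two values count as about the same. For the third, going from B3LYP-D3(BJ)/def2-SVP to ωB97X-D/6-311+G(d,p)//B3LYP-D3(BJ)/def2-SVP, in electronic energy in the gas phase, moves the barrier, counted from the reactant at its lowest located minimum, by 0.9 kcal/mol: the two values count as about the same.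

And where does the step lead? The path has a reaction energy that comes to -22.0 kcal/mol in electronic energy between the minima at the two ends of the path at B3LYP-D3(BJ)/def2-SVP in the gas phase. The step shows a reaction energy that comes to -28.8 kcal/mol in electronic energy between the minima at the two ends of the path at ωB97M-V/def2-TZVP//B3LYP-D3(BJ)/def2-SVP in the gas phase.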